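`Clc1ccc([C:6](c2ccc(Cl)cc2)=[O+:2][O-:4])cc1.[OH2:8]`

The bonds to look at carry the labels C6-O8, O4-H8 and O8-H8, in the step `Clc1ccc([C:6](c2ccc(Cl)cc2)=[O+:2][O-:4])cc1.[OH2:8]>>Clc1ccc([C:6](c2ccc(Cl)cc2)([O:2][OH:4])[OH:8])cc1`. The step drawn here, read from left to right, is an addition of the O-H bond of a single water or alcohol molecule across a carbonyl oxide, computed in the gas phase.

The left side holds two molecules. One is the carbonyl oxide `Clc1ccc([C:6](c2ccc(Cl)cc2)=[O+:2][O-:4])cc1`, neutral overall. Its carbon, C6, is double-bonded to O2, and O2 is singly bonded to the end oxygen, O4. O2 is drawn with a formal positive charge and O4 with a formal negative charge. The other molecule is water, `[OH2:8]`, with O8 as its oxygen and H8 as its named hydrogen. The right side holds one molecule, `Clc1ccc([C:6](c2ccc(Cl)cc2)([O:2][OH:4])[OH:8])cc1`, which is drawn with no formal charges.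

Going from left to right, C6-O8 forms, a new bond from the water oxygen to the carbon. O4-H8 forms at the end oxygen. O8-H8 breaks, and H8 passes from O8 to O4. C6-O2 drops to a single bond.

Beside its oxygens, C6 carries two benzene rings, drawn alike, and each ring has a chlorine atom on the carbon opposite the one bonded to C6. On the product side C6 has four neighbours: the two ring carbons, O2 and O8. O8 is a hydroxy group there, bearing the second hydrogen of the water. O2, O4 and H8 make up a hydroperoxy group on the same carbon.

The geometries come from B3LYP-D3(BJ)/def2-SVP and stay the same at both levels; all energies are electronic energies in the gas phase; reaction energies are differences between the separate, relaxed molecules of the two sides. The reaction energy of this step is -43.3 kcal/mol at M06-2X/def2-TZVP, -42.8 kcal/mol at ωB97M-V/def2-TZVP; the shift is +0.5 kcal/mol. Within the class, over 95 counted steps, the median shift is +1.6 kcal/mol, with eight of ten between +0.5 kcal/mol and +2.2 kcal/mol; among those counted, this step lies at the lower end of that span. As to a further step of the class, the class's rule gives its reaction energy at ωB97M-V/def2-TZVP as the one at M06-2X/def2-TZVP plus 1.6 kcal/mol, usually to within 1.1 kcal/mol, that span's farthest reach from its median; the margin tells how well the one level can stand in for the other in this class, not how accurate either is. For this step the rule yields -43.3 kcal/mol plus 1.6 kcal/mol, that is -41.7 kcal/mol; the calculation at ωB97M-V/def2-TZVP has -42.8 kcal/mol; the difference, 1.1 kcal/mol, is inside the margin.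

How often such an estimate holds was counted on some computed cases of the class; for further cases it may hold less often.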